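`CC(=O)/[CH:2]=[N+:7](/C)[O-:1].Br[C:5]#[CH:4]`

One position varies here: the group on C5. Seven groups are tried there: bromo, ethoxy, hydroxymethyl, methoxy, ethyl, methylthio and cyclopropyl. I fix the reaction before anything else. I take the bromo member as my drawing: `CC(=O)/[CH:2]=[N+:7](/C)[O-:1].Br[C:5]#[CH:4]>>CC(=O)[C@H:2]1[N:7](C)[O:1][CH:4]=[C:5]1Br`.

Now I read it. The first partner is `CC(=O)/[CH:2]=[N+:7](/C)[O-:1]`. C2 is double-bonded to N7. N7 carries a methyl group and O1. N7 has the formal positive charge and O1 the formal negative one. C2 also carries a carbonyl group, and that group takes no part in the bonds as drawn. The second partner is `Br[C:5]#[CH:4]`. C5 and C4 are joined by a triple bond. C4 carries a hydrogen. C5 carries the bromine.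

Next comes the product, `CC(=O)[C@@H:2]1[C:5](Br)=[CH:4][O:1][N:7]1C`. I trace its ring: O1, N7, C2, C5, C4, and back to O1. That is five ring atoms. Two bonds form: C2-C5 and O1-C4. C2-N7 drops to a single bond. C5-C4 is drawn triple on the left and double on the right. No bond is drawn as breaking. All seven members share this scheme. At the transition state the reacting atoms form a ring of five atoms in each of them.

What differs, then? Just the group on C5. That group sits directly on a reacting atom, the alkyne carbon that receives the new bond to C2. C4 carries its hydrogen in every member. The first partner is the same molecule throughout.

I sort the members by the atom attached to C5. Three attach through carbon. The hydroxymethyl group has its oxygen one carbon away from C5, the ethyl group is a two-carbon chain, and the cyclopropyl group is a three-membered ring. Two attach through oxygen: the methoxy member brings `[CH:4]#[C:5]OC`, and the ethoxy member has one carbon extra beyond that oxygen. One attaches through sulfur: the methylthio member brings `[CH:4]#[C:5]SC`. In the bromo member the bromine itself sits on C5. That makes four kinds of attached atom.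

How high is each barrier? Does the attached atom sort the barriers? Which other quantity moves along with them? I take these questions in turn.

Now I need energies, and here is how I count them: what follows is electronic energy at ωB97M-V/def2-TZVP on geometries from B3LYP-D3(BJ)/def2-SVP in the gas phase, with each barrier counted from the separated molecules, wherever nothing else is named.

In the calculation, the lowest barriers in electronic energy above the separated molecules at ωB97M-V/def2-TZVP//B3LYP-D3(BJ)/def2-SVP in the gas phase in the series are about the same: 10.8 kcal/mol for the methylthio member and 11.1 kcal/mol for the hydroxymethyl member. I move to the bromo and ethoxy members, where the barrier in electronic energy above the separated molecules at ωB97M-V/def2-TZVP//B3LYP-D3(BJ)/def2-SVP in the gas phase for the bromo member, 12.5 kcal/mol, and that for the ethoxy member, 13.5 kcal/mol, are about the same. The methoxy and ethyl members form the next pair: the barrier in electronic energy above the separated molecules at ωB97M-V/def2-TZVP//B3LYP-D3(BJ)/def2-SVP in the gas phase for the methoxy member, 13.6 kcal/mol, and that for the ethyl member, 12.9 kcal/mol, are about the same. That leaves the cyclopropyl member, with a 12.7 kcal/mol barrier in electronic energy above the separated molecules at ωB97M-V/def2-TZVP//B3LYP-D3(BJ)/def2-SVP in the gas phase for the cyclopropyl member. Over all seven I note a range of 2.8 kcal/mol between the lowest and the highest value of the barrier in electronic energy above the separated molecules at ωB97M-V/def2-TZVP//B3LYP-D3(BJ)/def2-SVP in the gas phase in the series.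

I ask about one quantity at a time. Does the reaction energy move with the barrier? I set the members out: in rising order of the reaction energy in electronic energy between the separate, relaxed molecules of the two sides at ωB97M-V/def2-TZVP//B3LYP-D3(BJ)/def2-SVP in the gas phase: the methoxy member, -52.9 kcal/mol, and the bromo member, -52.8 kcal/mol, and the hydroxymethyl member, -52.3 kcal/mol, and the ethoxy member, -51.9 kcal/mol, about the same; the methylthio member, -49.4 kcal/mol, and the cyclopropyl member, -48.8 kcal/mol, and the ethyl member, -48.7 kcal/mol, about the same. Placing those values beside the barriers, I find that across the series the barrier in electronic energy above the separated molecules at ωB97M-V/def2-TZVP//B3LYP-D3(BJ)/def2-SVP in the gas phase shows no usable straight-line relation with the reaction energy in electronic energy between the separate, relaxed molecules of the two sides at ωB97M-V/def2-TZVP//B3LYP-D3(BJ)/def2-SVP in the gas phase.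

I turn to the saddle point itself. Bond orders are Wiberg bond orders in the IAO basis and charges are IAO charges, at B3LYP-D3(BJ)/def2-SVP. Where on the path does it sit? The transition state is early in all seven members. How do the two new bonds compare there? I begin with the pair bound through oxygen: at the transition state of the methoxy member, C2-C5 and O1-C4 are about equally far along, and C2-C5 and O1-C4 are about equally far along at the transition state of the ethoxy member. For a member bound through carbon I pick the cyclopropyl one: at the transition state of the cyclopropyl member, O1-C4 and C2-C5 are about equally far along. With bromine on C5, O1-C4 and C2-C5 are about equally far along at the transition state of the bromo member. For the sulfur member the optimised structure has C2-C5 at 2.29 Å and O1-C4 at 2.00 Å at the transition state of the methylthio member.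

Now the charges on the two alkyne carbons. I begin with C4, the carbon that carries the hydrogen. In rising order of the charge on C4 at the transition state: the ethoxy member, -0.27 e, and the methoxy member, -0.27 e, about the same; the methylthio member, -0.18 e, and the cyclopropyl member, -0.17 e, and the ethyl member, -0.17 e, and the bromo member, -0.16 e, and the hydroxymethyl member, -0.16 e, about the same.

Then comes C5, the carbon that bears the varied group. I keep my four kinds of attached atom. Through oxygen, the saddle point carries C5 with a charge of 0.11 e at the transition state of the methoxy member and C5 with a charge of 0.11 e at the transition state of the ethoxy member. Through carbon, I find C5 with a charge of -0.09 e at the transition state of the hydroxymethyl member, C5 with a charge of -0.07 e at the transition state of the cyclopropyl member and C5 with a charge of -0.06 e at the transition state of the ethyl member. Sulfur and bromine give C5 with a charge of -0.26 e at the transition state of the methylthio member and C5 with a charge of -0.22 e at the transition state of the bromo member.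

Does the charge on C5 go along with the barrier here?

Among the seven members, in nine of the ten pairs that differ in both, the lower barrier in electronic energy above the separated molecules at ωB97M-V/def2-TZVP//B3LYP-D3(BJ)/def2-SVP in the gas phase goes with the more negative charge on C5 at the transition state, in the other one with the more positive; in one further pair the barrier differs though that charge does not.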